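`C[N:8]=[C:7]=NC(F)(F)F.[O:4]=[CH:3][OH:2]`

We have to make N8-H2 and C7-O4 and to break O2-H2, and the whole job stands in one line on the board: `C[N:8]=[C:7]=NC(F)(F)F.[O:4]=[CH:3][OH:2]>>C[NH:8]/[C:7](=N/C(F)(F)F)[O:4][CH:3]=[O:2]`. As drawn, from left to right, this step is an addition of a carboxylic acid to a carbodiimide over a ring of six, giving the O-acylisourea.

Let us read the drawing slowly. On the left, C7 carries two double bonds, one to N8 and one to the nitrogen that bears the trifluoromethyl group, and N8 bears a methyl group. In the acid, C3 carries a hydrogen, a double bond to O4 and a single bond to O2, and O2 holds H2. So H2 has to pass from O2 to N8, and O4, the carbonyl oxygen, has to end up bonded to C7. On the right, N8 holds the former H2 and the methyl group, C7 keeps its double bond to the nitrogen with the trifluoromethyl group, and C3 links O4 to O2. In the drawing, C3-O2 rises to a double bond, N8-C7 drops to a single bond and O4-C3 drops to a single bond.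

Let us fix our terms: here the level is B3LYP-D3(BJ)/def2-SVP in the gas phase, energies are told in electronic energy and a barrier is measured from the complex of the two partners, save where something else is named. In the same spirit, by bond order is meant the Wiberg bond order in the IAO basis, by charge the IAO charge.

We put one finger on H2, with O2 and N8 on either side of it, and a second finger on C7 and O4. In the calculation, 25% into the stretch of the path in which the bonds change, the electronic energy at B3LYP-D3(BJ)/def2-SVP in the gas phase stands at 9.2 kcal/mol above the complex of the two partners; N8-H2 is 1.62 Å long (bond order 0.18), C7-O4 is 2.20 Å long (0.12), O2-H2 is 1.01 Å long (0.67).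

Where on the way does the transition state lie? The transition state is reached at 53% of the stretch of the path in which the bonds change. And how high does it stand? The calculation gives a 14.5 kcal/mol barrier above the complex of the two partners, in electronic energy at B3LYP-D3(BJ)/def2-SVP in the gas phase. Next to it stands a 17.3 kcal/mol barrier above the complex of the two partners, in electronic energy at ωB97M-V/def2-TZVP//B3LYP-D3(BJ)/def2-SVP in the gas phase.

How far have the three bonds moved at that saddle point? At the transition state the three forming and breaking bonds stand, on average, at 39% of their change in bond order; under 40% counts as early and over 60% as late, so it is early; the per cent of the stretch measures something else, the place on the way.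

Do O2-H2 and N8-H2 change together or one after the other? Along the path O2-H2 and N8-H2 change together. In numbers, N8-H2 reaches half of its change at 56% of the stretch of the path in which the bonds change, and O2-H2 reaches half of its change at 56% of that stretch. And what of C7-O4? C7-O4 reaches half of its change at 61% of that stretch. At the transition state, N8-H2, C7-O4 and O2-H2 are about equally far along. The path runs in one stage.

Now we look again at the former H2 on N8 and at C7-O4, the new bond. Then, 99% into the stretch of the path in which the bonds change, the electronic energy at B3LYP-D3(BJ)/def2-SVP in the gas phase stands at 8.2 kcal/mol below the complex of the two partners; N8-H2 is 1.02 Å long (bond order 0.80), C7-O4 is 1.44 Å long (0.90), O2-H2 is 1.70 Å long (0.08). At 99% of that stretch the path is not yet at its end: the energy there lies 6.0 kcal/mol above the minimum at the product end of the path. The computed step has a reaction energy that comes to -14.2 kcal/mol between the minima at the two ends of the path, in electronic energy at B3LYP-D3(BJ)/def2-SVP in the gas phase.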